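The bonds to be made in `C[c:2]1[n:9][cH:3][cH:7][n:5][n:4]1.O=C(C(F)(F)F)[CH:1]=[CH2:10]>>C[C@:2]12[N:9]=[CH:3][C@H:7]([N:5]=[N:4]1)[C@H:1](C(=O)C(F)(F)F)[CH2:10]2` are C2-C10 and C7-C1, and no bond is lost outright. One partner, `C[c:2]1[n:9][cH:3][cH:7][n:5][n:4]1`, is a triazine, a six-membered ring of three nitrogen atoms and three carbon atoms. C2 bears the methyl group and stands between N4 and N9; going on round the ring, N9 is joined to C3, C3 to C7, C7 to N5, and N5 back to N4. C3 and C7 each carry one hydrogen. C2 and C7 are three bonds apart along either path round the ring. The other partner, `[CH2:10]=[CH:1]C(=O)C(F)(F)F`, is a ketone whose carbonyl carbon carries a trifluoromethyl group on one side and a vinyl group on the other: C1 is the alkene carbon attached to the carbonyl carbon, and C10 is the methylene end.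

The methylene end C10 joins the methyl-bearing C2, and C1 joins C7, the ring carbon bonded to N5. Each of the two ring carbons then has four neighbours: C2 has the methyl carbon, N4, N9 and C10, while C7 has C3, N5, C1 and its hydrogen. C10-C1 drops to a single bond. At C2, C2-N4 drops to a single bond and C2-N9 drops to a single bond. At C7, N5-C7 drops to a single bond and C3-C7 drops to a single bond. N4-N5 rises to a double bond, and N9-C3 rises to a double bond. The product, `C[C@:2]12[CH2:10][C@@H:1](C(=O)C(F)(F)F)[C@H:7]([CH:3]=[N:9]1)[N:5]=[N:4]2`, is a bicycle with C2 and C7 as bridgeheads and three bridges of two atoms each: N4 and N5, N9 and C3, C10 and C1. No atom leaves in this step, and the ketone stays on C1.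

How high does the saddle point of this step stand? Energies are electronic, at B3LYP-D3(BJ)/def2-SVP; the barrier is counted from the complex of the two partners; each number in a solvent rests on single points at the gas-phase geometries and is set against the gas phase; 0.5 kcal/mol or less counts as about the same. The calculation finds a barrier of 21.7 kcal/mol in the gas phase. The conductor-like model raises the barrier by 0.2 kcal/mol in acetonitrile and raises it by 0.1 kcal/mol in toluene: both count as about the same as in the gas phase. SMD raises the barrier by 0.5 kcal/mol in acetonitrile and raises it by 1.1 kcal/mol in toluene: the first counts as about the same as in the gas phase. The two continuum models part most for toluene: SMD gives a barrier 1.0 kcal/mol higher than the conductor-like model. By charge is meant the IAO charge. The labelled atoms are the six ring atoms of the triazine, C2, N9, C3, C7, N5 and N4, and the two alkene carbons C1 and C10 of the ketone: at them C2-C10 and C7-C1 form, C10-C1, C2-N4, C2-N9, N5-C7 and C3-C7 drop to single bonds, and N4-N5 and N9-C3 rise to double bonds. Signs aside, the labelled atoms bear about as much charge at the transition state as at the reactant end of the path. In every 100 steps computed alike whose labelled atoms bear about as much charge, signs aside, at the transition state, acetonitrile in the conductor-like model lowers the barrier in 54, raises it in 13 and leaves it about the same in 33: this step belongs to the 33 with about the same barrier; in SMD acetonitrile leaves this step's barrier about the same.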